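`c1ccc([C:7]2=[N:8][C@@H:3](c3ccco3)[CH2:1]2)cc1`

The bonds to look at in this step are C1-C3, C1-C7, N8-C3 and C7-N8: `c1ccc([C:7]2=[N:8][C@@H:3](c3ccco3)[CH2:1]2)cc1>>c1ccc([C:7](/[N:8]=[CH:3]\c2ccco2)=[CH2:1])cc1`. The step drawn here, read from left to right, is a four-electron ring opening of a 1-azetine.

The starting material is a small ring with two substituents on it. The ring has four atoms, C7, N8, C3 and C1, with C1 joined back to C7. C7 is the imine carbon: it carries a phenyl group, has its double bond to N8, and has C1 as its other ring neighbour. N8 carries no substituent and no hydrogen; its bonds are the double bond to C7 and the single bond to C3. C3 is the one stereocentre in the molecule; it holds a hydrogen and a furan ring, joined through the furan carbon next to the oxygen. C1 is a plain methylene with two hydrogens, sitting between C3 and C7. The phenyl and furan rings are spectators in the drawing: no bond of either changes.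

Across the arrow, one bond breaks: C1-C3 is lost, and the four-membered ring is open. C1-C7 rises to a double bond, N8-C3 rises to a double bond, and C7-N8 drops to a single bond. No bond forms between atoms that were apart in the azetine. What is new in the product is a chain of two double bonds joined through nitrogen: C1 is now a terminal methylene on C7, which still bears the phenyl group, and C3 is an imine carbon bearing its hydrogen and the furan ring, its stereocentre gone. As drawn, C7 and the furan ring stand cis across N8-C3.

Barriers from the reactant at its lowest located minimum, in electronic energy, in the gas phase, on geometries optimised at B3LYP-D3(BJ)/def2-SVP. From B3LYP/def2-SVP to B3LYP-D3(BJ)/def2-SVP this step's barrier goes from 36.1 kcal/mol to 34.5 kcal/mol: by -1.6 kcal/mol. Eight of ten of the 328 steps of its class computed alike show a move between -1.3 kcal/mol and +0.3 kcal/mol, with a median of -0.3 kcal/mol: this step lies under the lower end of that span. Between B3LYP/def2-SVP and B3LYP-D3(BJ)/def2-SVP the class's median move is small, -0.3 kcal/mol: on a next step of this class computed alike it is the allowance that counts: 1.0 kcal/mol around the barrier at B3LYP/def2-SVP with the median added, as in eight of ten or more of these steps. Tried on this step: 35.8 kcal/mol expected, 34.5 kcal/mol found at B3LYP-D3(BJ)/def2-SVP: off by 1.3 kcal/mol, outside the allowance.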